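In `C[C:7]1=[C:8](C2CCCC2)[CH2:2][S:1](=O)(=O)[CH2:9]1>>C[C:7]([C:8](C1CCCC1)=[CH2:2])=[CH2:9].O=[S:1]=O`, C2-S1 and C9-S1 have to break, C2-C8 and C7-C9 each rise to a double bond, and C8-C7 drops to a single bond. As drawn, from left to right, this step is a cheletropic loss of sulfur dioxide from a 3-sulfolene to a diene. The reactant `C[C:7]1=[C:8](C2CCCC2)[CH2:2][S:1](=O)(=O)[CH2:9]1` is a five-membered ring of C7, C8, C2, S1 and C9. C7 and C8 are joined by the one carbon-carbon double bond of that ring. S1 stands between the two methylene carbons C2 and C9 and bears two oxygen atoms, each joined to it by a double bond. C2 is bonded to C8 and C9 to C7, each by a single bond as drawn, and each of these two methylene carbons carries two hydrogen atoms. C7 bears a methyl group, and C8 bears a cyclopentyl group, attached through one carbon of that second, saturated five-membered ring. C7 and C8 carry no hydrogen atom, and neither is bonded to S1. C2 therefore adjoins the carbon with the cyclopentyl group, and C9 adjoins the carbon with the methyl group. The oxygen atoms, the methyl group and the cyclopentyl group keep their bonds as drawn. The reactant gives two molecules, `[CH2:9]=[C:7](C)[C:8](=[CH2:2])C1CCCC1` and `O=[S:1]=O`. In the open-chain diene, the ring of the reactant is gone, and C2 and C9 are methylene ends, each in a new terminal double bond, with the methyl group on C7 and the cyclopentyl group on C8. S1 bears its two oxygen atoms alone. Counted from the reactant at its lowest located minimum; in this class one molecule passes through the saddle point; all at B3LYP-D3(BJ)/def2-SVP in the gas phase, the geometries and harmonic frequencies too. The energy that vibrations keep at absolute zero, the zero-point energy, differs between starting point and saddle point: that difference is added. 21.1 kcal/mol in electronic energy, 19.2 kcal/mol with zero-point energy: a correction of -1.9 kcal/mol. Over 488 counted reactions of the class: a median of -2.0 kcal/mol, -2.2 kcal/mol to -1.7 kcal/mol for four in five. For a further reaction of the class: its electronic barrier less 2.0 kcal/mol, margin 0.3 kcal/mol: enough in at least four of five counted reactions. 21.1 kcal/mol less 2.0 kcal/mol leaves 19.1 kcal/mol; computed: 19.2 kcal/mol; the gap, 0.1 kcal/mol, lies inside the margin. On the same geometries the more reliable ωB97M-V/def2-TZVP gives this step an electronic barrier of 36.1 kcal/mol.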